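Start with what is drawn. The azide `N#Cc1ccc([N:1]=[N+:3]=[N-:8])cc1` carries a benzene ring on N1, with a cyano group para to that nitrogen; N3 stands in the middle of the chain and N8 at its bare end. The alkyne `CCO[C:9]#[CH:2]` has an ethoxy group on C9, attached through oxygen, and a hydrogen on C2. Each molecule therefore has one end with a group on it and one end without.

That gives two ways of joining them. One way is the substituted carbon at substituted nitrogen path, `N#Cc1ccc([N:1]=[N+:3]=[N-:8])cc1.CCO[C:9]#[CH:2]>>CCO[c:9]1[n:1](-c2ccc(C#N)cc2)[n:3][n:8][cH:2]1`: N1-C9 forms and N8-C2 forms. Its product is `CCOc1cnnn1-c1ccc(C#N)cc1`, with the ethoxy group and the benzene ring on neighbouring ring atoms. The other way is the substituted carbon at terminal nitrogen path, `N#Cc1ccc([N:1]=[N+:3]=[N-:8])cc1.CCO[C:9]#[CH:2]>>CCO[c:9]1[n:8][n:3][n:1](-c2ccc(C#N)cc2)[cH:2]1`: N1-C2 forms and N8-C9 forms. Its product is `CCO[c:9]1[cH:2][n:1](-c2ccc(C#N)cc2)[n:3][n:8]1`, with the ethoxy carbon bonded to N8. In both products N1, N3 and N8 stay linked in a row, and the two alkyne carbons complete a ring of five atoms.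

The forecaster reasoned that the ethoxy group would donate electron density onto C2 and leave C9 poor in electrons. The forecaster reasoned that N8 would be the electrophilic nitrogen and that the cyano group would sharpen that character. N1 was thought to be the relatively nucleophilic end. The forecaster argued that pairing C2 with N8 and C9 with N1 would match polarity at both ends, while the reverse pairing would mismatch both. The forecaster judged that this match would outweigh the cost of placing the ethoxy group next to the nitrogen with the ring. The forecaster expected that the substituted carbon at substituted nitrogen path would have the lower barrier by a clear margin.

Here the level is ωB97M-V/def2-TZVP//B3LYP-D3(BJ)/def2-SVP in the gas phase, energies are told in electronic energy and a barrier is measured from the separated molecules, save where something else is named. The blind forecast that the substituted carbon at substituted nitrogen path would have the lower barrier holds: the barrier in electronic energy above the separated molecules at ωB97M-V/def2-TZVP//B3LYP-D3(BJ)/def2-SVP in the gas phase on the substituted carbon at substituted nitrogen path, 17.8 kcal/mol, is lower than that on the substituted carbon at terminal nitrogen path, 22.5 kcal/mol. Concerning the size of the gap, the blind forecast of 3.5 kcal/mol for the gap by which the substituted carbon at substituted nitrogen path would lie below the other, both barriers taken in electronic energy above the separated molecules at ωB97M-V/def2-TZVP//B3LYP-D3(BJ)/def2-SVP in the gas phase, came out 1.2 kcal/mol too small, which counts as a hit.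

Now each path up to its saddle point. For the progress of the new bonds, bond orders are Wiberg bond orders in the IAO basis, at B3LYP-D3(BJ)/def2-SVP. On the substituted carbon at substituted nitrogen path the optimised structure has 2.22 Å for N1-C9 and 2.17 Å for N8-C2 at the transition state of the substituted carbon at substituted nitrogen path. At the same point N1-C9 has covered 20% of the way to its product bond order, and N8-C2 has covered 22% of the way to its product bond order.

On the substituted carbon at terminal nitrogen path the contacts join different atoms, and the optimised structure has 2.23 Å for N1-C2 and 2.24 Å for N8-C9 at the transition state of the substituted carbon at terminal nitrogen path. Here N1-C2 has covered 21% of the way to its product bond order, and N8-C9 has covered 21% of the way to its product bond order.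

Past the saddle points each path closes its ring. Here the calculation has a reaction energy on the substituted carbon at substituted nitrogen path of -77.3 kcal/mol in electronic energy between the separate, relaxed molecules of the two sides at ωB97M-V/def2-TZVP//B3LYP-D3(BJ)/def2-SVP in the gas phase. Beside it stands a reaction energy on the substituted carbon at terminal nitrogen path of -78.3 kcal/mol in electronic energy between the separate, relaxed molecules of the two sides at ωB97M-V/def2-TZVP//B3LYP-D3(BJ)/def2-SVP in the gas phase.

Back to the fork itself. The barrier in electronic energy above the separated molecules at ωB97M-V/def2-TZVP//B3LYP-D3(BJ)/def2-SVP in the gas phase of the substituted carbon at terminal nitrogen path lies 4.7 kcal/mol above that of the substituted carbon at substituted nitrogen path. With both barriers in hand, the substituted carbon at substituted nitrogen path is favoured over the substituted carbon at terminal nitrogen path, of the paths computed.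

How do the two saddle points compare in shape? The transition state is early in both paths. Then come the pairs of contacts, one structure at a time. N8-C2 at the transition state of the substituted carbon at substituted nitrogen path, 2.17 Å, is shorter than N1-C9, 2.22 Å. On progress, N8-C2 and N1-C9 are about equally far along at the transition state of the substituted carbon at substituted nitrogen path. N1-C2 at the transition state of the substituted carbon at terminal nitrogen path, 2.23 Å, and N8-C9, 2.24 Å, are about the same, and at the transition state of the substituted carbon at terminal nitrogen path, N1-C2 and N8-C9 are about equally far along.

A last look goes to the method used for the geometries. The barrier in electronic energy above the separated molecules at B3LYP-D3(BJ)/def2-SVP in the gas phase on the substituted carbon at terminal nitrogen path, 15.3 kcal/mol, is higher than that on the substituted carbon at substituted nitrogen path, 11.5 kcal/mol.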